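Bonds first: in `CC(C)[C:2]([C-:5](C(F)(F)F)[N+:9](C)=[CH2:4])=[O:7]>>CC(C)[C:2]1=[C:5](C(F)(F)F)[N:9](C)[CH2:4][O:7]1`, C4-O7 is the bond to be made, and what is there to be broken? The step drawn here, read from left to right, is a ring closure of an acyl azomethine ylide to a 4-oxazoline. Start on the left, with the reactant. You have an open chain with two formal charges, plus on N9 and minus on C5, and those two atoms are bonded to each other. N9 also carries a methyl group and is double-bonded to C4, a methylene end with two hydrogens. C5 carries the trifluoromethyl group and is singly bonded to C2, the carbonyl carbon. C2 holds O7 by a double bond and bears an isopropyl group. Now the right side: what do you find there? A neutral five-membered ring with one oxygen and one nitrogen in it. And the answer to the question about breaking? As drawn, no pair of bonded atoms comes apart outright. N9-C4 drops to a single bond. C2-O7 drops to a single bond as well. C5-C2 rises to a double bond. The two levels differ in how the energy is computed, not in the structures: the geometries are those of B3LYP-D3(BJ)/def2-SVP; electronic energies in the gas phase are used throughout; by reaction energy is meant the difference between the reactant and the product, each at its lowest located minimum. The reaction energy of this step is -16.4 kcal/mol at M06-2X/def2-TZVP, -17.7 kcal/mol at ωB97M-V/def2-TZVP; the shift is -1.3 kcal/mol. Within the class, over 55 counted steps, shifts run from -1.5 kcal/mol to -0.7 kcal/mol in eight cases of ten, with a median of -1.2 kcal/mol; among those counted, this step lies inside that span. On a further step of the class, the estimate of the reaction energy at ωB97M-V/def2-TZVP is the value at M06-2X/def2-TZVP less 1.2 kcal/mol, allowing 0.5 kcal/mol, that span's farthest reach from its median; that margin is on the change of level alone. For this step the rule yields -16.4 kcal/mol less 1.2 kcal/mol, that is -17.6 kcal/mol, where ωB97M-V/def2-TZVP gives -17.7 kcal/mol, 0.1 kcal/mol away, inside the margin; the rule aside, 1.3 kcal/mol separates the value at M06-2X/def2-TZVP from the value at ωB97M-V/def2-TZVP.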